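Look at what sits on the reacting atoms in `CCC/[N:3]=[CH:1]/[CH:6]=[CH:2]\[O:9][SiH:4](C)C>>CCC[N:3](/[CH:1]=[CH:6]\[CH:2]=[O:9])[SiH:4](C)C`. On the left, N3 carries a propyl group, and O9 carries the silicon atom Si4, which bears one hydrogen and two methyl groups. As drawn, from left to right, this step is a 1,5-shift of a silyl group from oxygen to nitrogen.

What is the molecule on the left? The reactant `CCC/[N:3]=[CH:1]/[CH:6]=[CH:2]\[O:9][SiH:4](C)C` is an open chain of five atoms, running N3, C1, C6, C2, O9, with an imine at the nitrogen end and a silyl enol ether at the oxygen end. Between N3 and O9 the chain has no substituent, only one hydrogen on each of C1, C6 and C2.

And the molecule on the right? The product `CCCN(/C=C\C=O)[SiH](C)C` has the same atoms in the same chain, with an aldehyde at the oxygen end and an enamine at the nitrogen end, whose nitrogen is silylated. Neither molecule has a ring or a formal charge, and you are looking at one molecule on each side.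

Which bonds are new, and which are gone? N3-Si4 forms on the product side, and O9-Si4 breaks. What happens to the chain between them? N3-C1 drops to a single bond and C1-C6 rises to a double bond. C6-C2 drops to a single bond and C2-O9 rises to a double bond.

The geometries, the harmonic frequencies and the energies all come from one level, B3LYP-D3(BJ)/def2-SVP in the gas phase; in this class one molecule becomes another; for both reaction energies the reactant side's energy is taken off the product side's: a difference between the reactant and the product, each at its lowest located minimum; 298.15 K, every species an ideal gas at 1 atm. This step's reaction energy is -1.7 kcal/mol in electronic energy and 0.9 kcal/mol in free energy: a correction of +2.6 kcal/mol. The number of molecules stays the same, so translation and nearly all rotation carry over: the entropy term alone comes to +2.0 kcal/mol; zero-point energy and thermal enthalpy make up the other +0.6 kcal/mol of the correction. Leaving the class aside and counting all 14,077 computed steps in which one molecule becomes another, none larger than 26 non-hydrogen atoms, the corrections centre on a median of 0.0 kcal/mol, with four in five between -1.7 kcal/mol and +2.8 kcal/mol; for any such step of a class not counted here the electronic reaction energy stands as the estimate; margin 2.8 kcal/mol. Narrowed to this class (66 counted steps) the median correction is +1.4 kcal/mol and four in five fall between +0.3 kcal/mol and +2.5 kcal/mol; this step's own correction lies over that range. For a further step of the class: add 1.4 kcal/mol to its electronic reaction energy to obtain the one in free energy; margin 1.1 kcal/mol (how far that range reaches from its median); neither margin says how accurate a reaction energy is at this level: each measures the spread of the correction. On this step the coarser rule adds nothing: -1.7 kcal/mol against 0.9 kcal/mol computed, 2.6 kcal/mol apart, inside the coarser rule's margin of 2.8 kcal/mol. The class's rule on this step: -1.7 kcal/mol plus 1.4 kcal/mol gives -0.3 kcal/mol, 1.2 kcal/mol from the computed 0.9 kcal/mol, outside the class's margin of 1.1 kcal/mol; here the class's rule comes nearer.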